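`[c:12]1([N:9]([CH2:10]c2cnccc2)[C:11](=[O:8])[CH:7]2CCCCC2)sc2c(n1)c(OCC)ccc2`
`N1(CCN([C@@H](C)[C:15](=[O:13])[NH:14][c:17]2sccn2)CC1)c1ccccc1`

On the carbonyl carbon of our first amide sits a chloromethyl group, and the nitrogen carries a benzyl group and a phenyl ring. That phenyl ring bears a trifluoromethyl group and an amide leading to a chloropyridine, while the benzyl ring bears a fluorine atom and a methyl ester. We call this compound P: `[CH2:5](c1c(cc(cc1)C(=O)OC)F)[N:6]([C:2]([CH2:1]Cl)=[O:4])[c:3]1cc(C(Nc2c(Cl)nccc2)=O)cc(c1)C(F)(F)F`.

Our second amide has a cyclohexyl ring on the carbonyl carbon. Its nitrogen carries a pyridylmethyl group and, through C12, a benzothiazole with an ethoxy group on its benzene ring. We call this compound Q: `[c:12]1([N:9]([CH2:10]c2cnccc2)[C:11](=[O:8])[CH:7]2CCCCC2)sc2c(n1)c(OCC)ccc2`.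

In our third amide, the carbonyl carbon carries a stereogenic carbon bearing a methyl group and a phenylpiperazine. Its nitrogen carries H14 and, through C17, a thiazole ring. We call this compound R: `N1(CCN([C@@H](C)[C:15](=[O:13])[NH:14][c:17]2sccn2)CC1)c1ccccc1`.

Each shows a rotation around the carbon-nitrogen bond of an N-aryl amide. We now ask where the numbers on our board come from. Behind both geometries and energies stands OrbMol v2, a neural network potential. How do the three barriers rank?

We begin by tracking the atoms around each axis, taking the amides in the order we drew them. Before the turn C5 of compound P stands on the side of O4, and after the turn C3 does. C2-N6 of compound P goes from 1.37 Å before the turn to 1.44 Å in the transition state and to 1.37 Å after the turn. C5-N6 of compound P turns as well on the way, and the group joined through C2-C1 of compound P turns as well. Before the turn C10 of compound Q stands on the side of O8, and after the turn C12 does. C11-N9 of compound Q is 1.39 Å before the turn, 1.45 Å in the transition state and 1.38 Å after the turn. C11-C7 of compound Q turns as well on the way. The side of O13 of compound R is held by C17 before the turn and by H14 after the turn. C15-N14 of compound R reads 1.46 Å at the saddle point, against 1.36 Å before the turn and 1.38 Å after the turn. A turn about N14-C17 of compound R comes with the motion.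

The potential approximates ωB97M-V with def2-TZVPD. We turn next to the energy profiles. Gas-phase electronic energy is meant, measured from the first minimum. On the first profile we read a barrier of 16.9 kcal/mol for compound P. The other two profiles give a climb of 9.8 kcal/mol to the saddle point for compound Q and a climb of 22.5 kcal/mol to the saddle point for compound R. A single starting conformer stands behind each barrier.

We also note where each profile ends. The step of compound P ends 1.0 kcal/mol above its start. Counted from the start, the final form of compound Q is 5.2 kcal/mol higher. Counted from the start, the final form of compound R is 6.9 kcal/mol higher. Each molecule has a single computed saddle point here, and others may exist. We can now answer our question. The barriers rise in the order compound Q, compound P, compound R. We write a last line beneath the ranking. These are different molecules, so a gap in barrier need not come from the axis alone.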